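`C[C@@H:4](O)[C@:5](N)(O)[C:6](=O)O`

Four atoms make up the ring in which the bonds change at the saddle point: H4, C4, C5 and C6. The starting molecule is `C[C@@H](O)[C@](N)(O)C(=O)O`, with labels `C[C@@H:4](O)[C@:5](N)(O)[C:6](=O)O`. C4 carries a methyl group, a hydroxyl group and H4. Its neighbour C5 carries an amino group, a hydroxyl group and the carboxyl carbon C6.

What has to happen for the molecule to split? H4 leaves its carbon and the carboxyl group leaves C5. C4-H4 breaks, C5-C6 breaks, and C6-H4 forms. The link C5-C4 rises to a double bond. The products are the enol `C/C(O)=C(\N)O` and formic acid, `O=CO`.

Where do the structures come from? The saddle point and the minima on both sides of it were optimised at B3LYP-D3(BJ)/def2-SVP. Each further level is a single point on those structures.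

How are the energies counted? The convention is this: unless something else is named, an energy here is an electronic energy at B3LYP-D3(BJ)/def2-SVP in the gas phase, and a barrier is counted from the minimum at the reactant end of the path.

What does a change of level do to the barrier of this step? Two other levels are at hand, and they are taken one by one. For the one, set against B3LYP-D3(BJ)/def2-SVP, M06-2X/def2-TZVP//B3LYP-D3(BJ)/def2-SVP raises the barrier, counted from the minimum at the reactant end of the path, by 6.1 kcal/mol, both in electronic energy in the gas phase.

And for the other? Here, set against B3LYP-D3(BJ)/def2-SVP, ωB97M-V/def2-TZVP//B3LYP-D3(BJ)/def2-SVP raises the barrier, counted from the minimum at the reactant end of the path, by 3.8 kcal/mol, both in electronic energy in the gas phase.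

How high, then, is the barrier itself at each of the three levels? In the calculation, keeping the structures of the saddle point and of the minima on both sides as B3LYP-D3(BJ)/def2-SVP gave them, the barrier in electronic energy above the minimum at the reactant end of the path in the gas phase is 61.2 kcal/mol at B3LYP-D3(BJ)/def2-SVP, 67.3 kcal/mol at M06-2X/def2-TZVP and 65.0 kcal/mol at ωB97M-V/def2-TZVP.

What does the split cost between the two ends of the path? The geometry's own level yields a reaction energy of 13.8 kcal/mol in electronic energy between the minima at the two ends of the path at B3LYP-D3(BJ)/def2-SVP in the gas phase. Next comes a reaction energy of 16.4 kcal/mol in electronic energy between the minima at the two ends of the path at M06-2X/def2-TZVP//B3LYP-D3(BJ)/def2-SVP in the gas phase. The remaining level has a reaction energy of 17.6 kcal/mol in electronic energy between the minima at the two ends of the path at ωB97M-V/def2-TZVP//B3LYP-D3(BJ)/def2-SVP in the gas phase.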